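In the step `N#C[C:2]1=[C:1](C#N)[C@@:5]2(c3ccncc3)[CH:11]=[CH:4][C@@H:7]1[CH2:3][CH2:10]2>>N#C[c:2]1[c:1](C#N)[c:5](-c2ccncc2)[cH:11][cH:4][cH:7]1.[CH2:3]=[CH2:10]`, C5 bears a pyridine ring, attached through the carbon opposite the ring nitrogen, and C7 bears a single hydrogen. C1, next to C5, and C2, next to C7, each carry a cyano group, while C11 and C4 each carry a hydrogen. As drawn, from left to right, this step is a retro-Diels-Alder loss of an alkene from a bicyclooctadiene to an arene. The reactant is bicyclic, with C5 and C7 as its bridgeheads and three two-carbon bridges between them. One bridge is the double bond C1-C2 and a second is the double bond C4-C11. The third bridge consists of the two methylene groups C3 and C10, with C10 bonded to C5 and C3 bonded to C7. Two bonds break, C5-C10 and C7-C3, and both are gone on the product side. C3-C10 rises to a double bond, and these two carbons leave as ethene, a separate molecule. C5 and C7 are each bonded to four atoms in the reactant and to three in the benzene product. The atoms C5, C1, C2, C7, C4 and C11, taken in that order, make up the ring of this product. C5-C1, C5-C11, C2-C7 and C7-C4 are drawn as single bonds in the reactant, and on the product side they belong to the benzene ring, which is joined to the pyridine ring through C5. The geometries come from B3LYP-D3(BJ)/def2-SVP and stay the same at both levels; a reaction energy is the difference between the separate, relaxed molecules of the two sides; the comparison is of electronic energies in the gas phase. At M06-2X/def2-TZVP this step's reaction energy is 0.2 kcal/mol; at ωB97M-V/def2-TZVP it is 3.7 kcal/mol; that is a shift of +3.5 kcal/mol. For this class (149 counted steps), the shift has a median of +3.3 kcal/mol, eight of ten from +2.9 kcal/mol to +3.8 kcal/mol; among those counted, this step lies inside that span. For a further step in this class, the estimate of the reaction energy at ωB97M-V/def2-TZVP is the value at M06-2X/def2-TZVP plus 3.3 kcal/mol, allowing 0.5 kcal/mol (how far the span above reaches from its median); the margin tells how well the one level can stand in for the other in this class, not how accurate either is. Worked on this step, 0.2 kcal/mol plus 3.3 kcal/mol makes 3.5 kcal/mol; the value computed at ωB97M-V/def2-TZVP is 3.7 kcal/mol; the difference, 0.2 kcal/mol, is inside the margin.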